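`Fc1ccc[c:9]([B:2]2OCCO2)c1.C[C:5](=[O:1])[OH:7]`

B2 sits on the ring carbon C9. B2 also carries two oxygens of a five-membered ring. A fluorine stands on the same arene, meta to C9. In the other molecule, C5 carries a methyl group, the doubly bonded O1 and the hydroxyl oxygen O7. H7 sits on O7. I write the step down: `Fc1ccc[c:9]([B:2]2OCCO2)c1.C[C:5](=[O:1])[OH:7]>>Fc1ccc[cH:9]c1.C[C:5]([O:1][B:2]1OCCO1)=[O:7]`. I count four bonds. B2-O1 and C9-H7 form. B2-C9 and H7-O7 break.

The step drawn here, read from left to right, is a protonolysis of a carbon-boron bond by a carboxylic acid through a six-membered ring.

What should this cost? The forecaster reasoned that C9 would be a poor proton acceptor. It reasoned that the proton transfer would disrupt the pi system of the ring. It reasoned that the fluorine would make the ring even less willing to accept the proton. The forecaster argued that the two ring oxygens would feed lone-pair density into boron, so O1 should give little help with the boron-carbon bond. A neutral acid should also be a weak proton source. The forecaster concluded that all of these costs would sit in one concerted barrier.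

And the balance of the bonds? The forecaster reasoned that a boron-oxygen bond would be considerably stronger than a boron-carbon bond. It assumed that the two bonds to hydrogen would be of comparable strength. The exchange should run moderately downhill.

Now I want the height of the saddle point. Energies are given in electronic energy at ωB97M-V/def2-TZVP//B3LYP-D3(BJ)/def2-SVP in the gas phase, unless something else is named, and a barrier is counted from the separated molecules. The calculation gives a 21.6 kcal/mol barrier in electronic energy above the separated molecules at ωB97M-V/def2-TZVP//B3LYP-D3(BJ)/def2-SVP in the gas phase. The blind forecast of 33.0 kcal/mol for the barrier in electronic energy above the separated molecules at ωB97M-V/def2-TZVP//B3LYP-D3(BJ)/def2-SVP in the gas phase lies 11.4 kcal/mol over the calculated value.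

I keep that saddle point and switch the kind of energy, one term at a time. First comes zero-point energy, and with it I have a 19.3 kcal/mol barrier in electronic energy with zero-point energy above the separated molecules at ωB97M-V/def2-TZVP//B3LYP-D3(BJ)/def2-SVP in the gas phase. The enthalpy of activation is the heat content of the saddle point minus that of the starting molecules, with vibrational and thermal energy and the pressure-volume term included. Here I note an 18.6 kcal/mol barrier in enthalpy above the separated molecules at ωB97M-V/def2-TZVP//B3LYP-D3(BJ)/def2-SVP in the gas phase. Free energy brings me to a 32.9 kcal/mol barrier in free energy (harmonic, 1 atm) above the separated molecules at ωB97M-V/def2-TZVP//B3LYP-D3(BJ)/def2-SVP in the gas phase. Treating the low modes after Grimme, I get a 33.1 kcal/mol barrier in free energy (low modes after Grimme, 1 atm) above the separated molecules at ωB97M-V/def2-TZVP//B3LYP-D3(BJ)/def2-SVP in the gas phase. Going to the other standard state, I land on a 31.2 kcal/mol barrier in free energy (low modes after Grimme, 1 M) above the separated molecules at ωB97M-V/def2-TZVP//B3LYP-D3(BJ)/def2-SVP in the gas phase.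

Now I move the zero. The two partners can meet in a complex, and I start the count there. In the calculation this yields a 29.3 kcal/mol barrier in electronic energy above the complex of the two partners at ωB97M-V/def2-TZVP//B3LYP-D3(BJ)/def2-SVP in the gas phase. For the last kind of energy on the same zero, I have a 28.2 kcal/mol barrier in free energy (low modes after Grimme, 1 M) above the complex of the two partners at ωB97M-V/def2-TZVP//B3LYP-D3(BJ)/def2-SVP in the gas phase.

Where does the step lead? The products lie at a reaction energy in electronic energy between the separate, relaxed molecules of the two sides at ωB97M-V/def2-TZVP//B3LYP-D3(BJ)/def2-SVP in the gas phase that comes to -14.7 kcal/mol. The blind forecast of -15.0 kcal/mol for the reaction energy in electronic energy between the separate, relaxed molecules of the two sides at ωB97M-V/def2-TZVP//B3LYP-D3(BJ)/def2-SVP in the gas phase lies 0.3 kcal/mol under the calculated value and counts as a hit. The path has a reaction energy in electronic energy between the minima at the two ends of the path at ωB97M-V/def2-TZVP//B3LYP-D3(BJ)/def2-SVP in the gas phase that comes to -14.1 kcal/mol. I close with a reaction energy in electronic energy between the minima at the two ends of the path at B3LYP-D3(BJ)/def2-SVP in the gas phase that comes to -14.8 kcal/mol.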